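How high is the barrier in this step, `COC(=O)[C@@H]1C[C@H](NC(=S)Nc2cc(C(F)(F)F)cc(C(F)(F)F)c2)C[N@@+:1]1([CH2:5][CH:8]=[CH2:6])[O-:4]>>COC(=O)[C@@H]1C[C@H](NC(=S)Nc2cc(C(F)(F)F)cc(C(F)(F)F)c2)C[N:1]1[O:4][CH2:6][CH:8]=[CH2:5]`, and how long are the two bonds that change at its transition state?

The forecaster reasoned that the step should relieve charge separation and replace a weak, polarised bond from the cationic nitrogen to carbon. The forecaster also reasoned that the ester group beside the ring nitrogen should make the amine a better leaving partner. That should loosen C5-N1 and lower the barrier. A second effect should push the other way. The aryl ring with its two trifluoromethyl groups should make the thiourea hydrogens acidic. The forecaster mistakenly pictured those hydrogens reaching across the ring to bind O4 in the reactant minimum, though the thiourea and O4 are drawn on opposite faces of the saturated ring. The transition state should have less charge on oxygen and, on that picture, should give up part of that binding. That loss should then add to the barrier, and the supposed binding should also temper the nucleophilicity of the oxygen. For the geometry, the forecaster expected C5-N1 to stretch clearly from its length in the reactant. The forecaster expected C6-O4 to be slightly longer than C5-N1 at the saddle point.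

Now let us go through the drawing slowly, and then turn to the calculation.

This is a [2,3]-sigmatropic shift of an N-allyl amine oxide.

The saturated ring has five atoms, with the ester group on one ring carbon and the thiourea on another. In the reactant, N1 carries the positive formal charge and O4 the negative one. Between the two drawings, C5-N1 breaks, C6-O4 forms, C6-C8 falls to a single bond and C8-C5 becomes double.

The source of both energies and geometries is OrbMol v2, which is a neural network potential. One convention comes before any energy: barriers count from the path's first minimum, in gas-phase electronic energy, unless noted.

Your first question was the height, and for this step the computation shows a barrier that comes to 22.1 kcal/mol. The blind forecast of 18.0 kcal/mol for the barrier turned out 4.1 kcal/mol too low. The step as a whole comes with a reaction energy that comes to -16.4 kcal/mol between the minima at either end. One starting conformer lies behind the barrier.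

Your second question needs the structures themselves, and one definition helps here: Wiberg bond orders come from GFN2-xTB. Within the allyl carbons, the saddle point carries a bond order of 1.49 for C8-C5 in the transition state beside a bond order of 1.45 for C6-C8.

Look next at the bond to nitrogen. The optimised reactant has C5-N1 at 1.51 Å at the path's start, and the saddle point has a C5-N1 separation of 2.03 Å at the saddle point. The forecast of 2.02 Å for C5-N1 proved 0.01 Å too short. The same structure carries a bond order of 0.34 for C5-N1.

That leaves the bond to oxygen. The product has C6-O4 at 1.43 Å at the product end of the path. The saddle point shows a bond order of 0.41 for C6-O4 in the transition state, with C6-O4 measuring 2.00 Å in the transition state. The forecast of 2.05 Å for C6-O4 came out 0.05 Å too long. The potential was fitted to ωB97M-V in def2-TZVPD. To match DFT on similar steps, the energy of the saddle point was lowered by three tenths of a kcal/mol.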